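`CC(C)[C:1]1=[CH:6][CH:7]=[CH:3][C@:9]1(C)[CH:8]=O`

Let us start with the ring as drawn. The reactant is a five-membered carbon ring. C9 is its one saturated ring atom, and it carries a methyl group and, through C8, the formyl group. C1, one neighbour of C9, carries an isopropyl group; C3, the other neighbour, carries one hydrogen. Now we write the whole reaction on the board: `CC(C)[C:1]1=[CH:6][CH:7]=[CH:3][C@:9]1(C)[CH:8]=O>>CC(C)[C:1]1=[C:9](C)[C@@H:3]([CH:8]=O)[CH:7]=[CH:6]1`.

As drawn, from left to right, this step is a [1,5]-sigmatropic shift of an acyl group around a cyclopentadiene ring.

The formyl carbon keeps its oxygen and its hydrogen and changes its point of attachment: C8-C9 breaks and C8-C3 forms. Around the ring, C9-C1 rises to a double bond and C7-C6 rises to a double bond, and C3-C7 and C6-C1 each drop to a single bond. In the product, C3 holds a hydrogen and the formyl group, and the methyl group stays on C9.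

How high is the saddle point of this move? And how far does that number differ from level to level? We take the saddle point and the minima on both sides as optimised at B3LYP-D3(BJ)/def2-SVP, and every other level is a single point on those structures. To keep our bookkeeping straight, energies are given in electronic energy at B3LYP-D3(BJ)/def2-SVP in the gas phase and a barrier is counted from the reactant at its lowest located minimum, unless something else is named.

We begin with the changes of basis set. From B3LYP-D3(BJ)/def2-SVP to B3LYP-D3(BJ)/6-31G(d)//B3LYP-D3(BJ)/def2-SVP the barrier, counted from the reactant at its lowest located minimum, moves by 0.4 kcal/mol: the two values count as about the same; both barriers are in electronic energy in the gas phase. The next entry on the board is a second basis set. From B3LYP-D3(BJ)/def2-SVP to B3LYP-D3(BJ)/def2-TZVP//B3LYP-D3(BJ)/def2-SVP the barrier, counted from the reactant at its lowest located minimum, moves by 0.2 kcal/mol: the two values count as about the same; both barriers are in electronic energy in the gas phase.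

Now the levels with a new functional, three of them. From B3LYP-D3(BJ)/def2-SVP to M06-2X/def2-TZVP//B3LYP-D3(BJ)/def2-SVP the barrier, counted from the reactant at its lowest located minimum, moves by 0.7 kcal/mol: the two values count as about the same; both barriers are in electronic energy in the gas phase. We write the second one underneath. From B3LYP-D3(BJ)/def2-SVP to ωB97M-V/def2-TZVP//B3LYP-D3(BJ)/def2-SVP the barrier, counted from the reactant at its lowest located minimum, moves by 0.8 kcal/mol: the two values count as about the same; both barriers are in electronic energy in the gas phase. The third one closes the column. From B3LYP-D3(BJ)/def2-SVP to ωB97X-D/6-311+G(d,p)//B3LYP-D3(BJ)/def2-SVP the barrier, counted from the reactant at its lowest located minimum, moves by 0.5 kcal/mol: the two values count as about the same; both barriers are in electronic energy in the gas phase.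

Now the barriers themselves, in the same order. One set of structures, the saddle point and the minima on both sides as optimised at B3LYP-D3(BJ)/def2-SVP, gives a barrier in electronic energy above the reactant at its lowest located minimum in the gas phase of 14.4 kcal/mol at B3LYP-D3(BJ)/def2-SVP, 14.0 kcal/mol at B3LYP-D3(BJ)/6-31G(d), 14.2 kcal/mol at B3LYP-D3(BJ)/def2-TZVP, 13.7 kcal/mol at M06-2X/def2-TZVP, 15.2 kcal/mol at ωB97M-V/def2-TZVP and 14.9 kcal/mol at ωB97X-D/6-311+G(d,p).

What about the two ends of the step? The calculation gives a reaction energy that comes to -0.2 kcal/mol in electronic energy between the reactant and the product, each at its lowest located minimum at B3LYP-D3(BJ)/def2-SVP in the gas phase. Next on the board stands a reaction energy that comes to -0.9 kcal/mol in electronic energy between the reactant and the product, each at its lowest located minimum at B3LYP-D3(BJ)/6-31G(d)//B3LYP-D3(BJ)/def2-SVP in the gas phase. Then comes a reaction energy that comes to -1.4 kcal/mol in electronic energy between the reactant and the product, each at its lowest located minimum at B3LYP-D3(BJ)/def2-TZVP//B3LYP-D3(BJ)/def2-SVP in the gas phase. Under it we write a reaction energy that comes to 0.1 kcal/mol in electronic energy between the reactant and the product, each at its lowest located minimum at M06-2X/def2-TZVP//B3LYP-D3(BJ)/def2-SVP in the gas phase. The next line carries a reaction energy that comes to -0.3 kcal/mol in electronic energy between the reactant and the product, each at its lowest located minimum at ωB97M-V/def2-TZVP//B3LYP-D3(BJ)/def2-SVP in the gas phase. The column ends with a reaction energy that comes to -0.7 kcal/mol in electronic energy between the reactant and the product, each at its lowest located minimum at ωB97X-D/6-311+G(d,p)//B3LYP-D3(BJ)/def2-SVP in the gas phase.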